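`COC(=O)[C:1]1=[CH:7][C@@H:2]2[C@](C)(C(F)(F)F)C[C@H:8]1[O:3][C:9]2=O`

The bonds that have to break are C2-C9 and C8-O3 in `COC(=O)[C:1]1=[CH:7][C@@H:2]2[C@](C)(C(F)(F)F)C[C@H:8]1[O:3][C:9]2=O>>COC(=O)[C:1]1=[CH:8]C[C@@](C)(C(F)(F)F)[CH:2]=[CH:7]1.O=[C:9]=[O:3]`. The step drawn here, read from left to right, is a retro-Diels-Alder loss of carbon dioxide from the bicyclic adduct of a 2-pyrone and an alkene. The reactant is a bridged bicyclic lactone that carries a methyl ester. Its bridgeheads are C2 and C8, each bearing one hydrogen, and three bridges run between them. One bridge is the alkene C7 and C1, with the methyl ester on C1. The second is the lactone link of C9, the carbonyl carbon attached to C2, and O3, the ring oxygen attached to C8. The third consists of an unlabelled carbon carrying a methyl and a trifluoromethyl group, attached to C2, and a methylene group, attached to C8. With C2-C9 and C8-O3 gone, the atoms C9 and O3 and the carbonyl oxygen leave as carbon dioxide, the linear molecule of the product side, in which O3-C9 rises to a double bond. In the remaining ring, C2-C7 rises to a double bond, C1-C8 rises to a double bond, and C7-C1 drops to a single bond. The organic product is a cyclohexadiene: a six-membered carbon ring with two double bonds joined by one single bond. C2 and C8, drawn as stereocentres in the reactant, are alkene carbons in this product, each bearing one hydrogen. C1 is the alkene carbon that bears the methyl ester. The geometries come from B3LYP-D3(BJ)/def2-SVP and stay the same at both levels; by reaction energy is meant the difference between the separate, relaxed molecules of the two sides; electronic energies in the gas phase are used throughout. From B3LYP/def2-SVP to B3LYP-D3(BJ)/def2-SVP this step's reaction energy goes from -10.4 kcal/mol to -3.8 kcal/mol, a shift of +6.6 kcal/mol. Over 384 counted steps of this class, the median shift is +6.2 kcal/mol and eight of ten fall between +5.5 kcal/mol and +7.2 kcal/mol; this step, one of those counted, lies inside that span. On a further step of the class, the reaction energy at B3LYP-D3(BJ)/def2-SVP is estimated as the one at B3LYP/def2-SVP plus 6.2 kcal/mol, allowing 1.0 kcal/mol, as far as that span reaches from the median; such a margin covers the move from one level to the other and says nothing of the error left at the second. Worked on this step, -10.4 kcal/mol plus 6.2 kcal/mol makes -4.2 kcal/mol; the value computed at B3LYP-D3(BJ)/def2-SVP is -3.8 kcal/mol; the difference, 0.4 kcal/mol, is inside the margin.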